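Let us start at the reactant end of the path, where you have two separate molecules and every bond is still as drawn. One is `Cl[C:9]#[N+:3][O-:7]`: a chlorine on C9, then C9, N3 and O7 in a row, with the formal positive charge on N3 and the formal negative charge on O7. The other is `COC(=O)[C:1]#[C:8]C(C)(C)C`, an alkyne in which C1 carries the methyl ester group and C8 carries the tert-butyl group.

What has to happen to reach `COC(=O)[c:1]1[c:9](Cl)[n:3][o:7][c:8]1C(C)(C)C`? Read the product ring atom by atom: C1, C9, N3, O7, C8 and back to C1. That is a ring of five atoms as drawn. Two links in it are absent in the starting materials. C9-C1 forms, and O7-C8 forms. The other three links of the ring exist already, and you can leave them aside today; we watch the two new bonds.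

Now write down what is open. Where on the path does the energy reach its top? How high is that top? How long are the two new bonds at each end of the stretch in which the bonds change? And does the change come in one stage or in several?

Two conventions are needed, and then we walk. For energies: unless something else is named, an energy here is an electronic energy at B3LYP-D3(BJ)/def2-SVP in the gas phase, and a barrier is counted from the complex of the two partners. For the electronic bookkeeping: charges are IAO charges and bond orders are Wiberg bond orders in the IAO basis.

Look at the two gaps between the partners, carbon to carbon and oxygen to carbon, at the beginning of the stretch. In the calculation, 3% into the stretch of the path in which the bonds change, the electronic energy at B3LYP-D3(BJ)/def2-SVP in the gas phase stands at 9.9 kcal/mol above the complex of the two partners; C9-C1 is 2.54 Å long (bond order 0.07), O7-C8 is 2.58 Å long (0.07).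

Where is the top? Computed along the path, the transition state lies at 20% of the stretch of the path in which the bonds change. At that place the reacting atoms form a ring of five atoms. If you ask how this position is to be judged, judged by how far the bond changes have come, the transition state is early.

How high is it? The saddle point stands for a 12.0 kcal/mol barrier in electronic energy above the complex of the two partners at B3LYP-D3(BJ)/def2-SVP in the gas phase. On the same geometry, a second method yields a 14.0 kcal/mol barrier in electronic energy above the complex of the two partners at ωB97M-V/def2-TZVP//B3LYP-D3(BJ)/def2-SVP in the gas phase.

What about the number of stages? Here along the path the bonds change in one stage. You can also mark where each new bond passes its midpoint: C9-C1 is half changed at 44% of the stretch of the path in which the bonds change, and O7-C8 is half changed at 58% of that stretch.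

Now go on to the product end. Keep your eye on the same two distances, and on the energy, now that the ring stands closed as in the drawn product. At this end, 98% into the stretch of the path in which the bonds change, the electronic energy at B3LYP-D3(BJ)/def2-SVP in the gas phase stands at 64.2 kcal/mol below the complex of the two partners; C9-C1 is 1.47 Å long (bond order 1.16), O7-C8 is 1.42 Å long (1.08).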